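`N#C[c:2]1[cH:3][cH:8]o[cH:9]1.C=C[CH:5]=[O:7]`

The ring in which the bonds change has six atoms: C9, C2, C3 and C8 of the furan, then C5 and O7 of the aldehyde, and the two molecules meet here along the exo path. The furan is `N#C[c:2]1[cH:3][cH:8]o[cH:9]1`, a five-membered ring of four carbons and one oxygen. That oxygen is bonded to C9 and C8, which stand at the ends of the diene unit C9, C2, C3, C8, and each of these two carbons carries a hydrogen. C3 also carries a hydrogen, and C2 bears the cyano group. The cyano group thus sits on an inner carbon of the diene, and that carbon is directly bonded to the end carbon C9.

The partner is `C=C[CH:5]=[O:7]`, an aldehyde whose carbonyl carbon C5 holds a hydrogen and a vinyl group and whose carbonyl oxygen is O7. The vinyl group lies outside the ring of six atoms, and its carbon-carbon double bond appears unchanged in the product.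

Two bonds form and none breaks. C9-C5 is a new bond between carbons, and C8-O7 is a new bond from the other end of the diene to the carbonyl oxygen. C5-O7 drops to a single bond, as do C9-C2 and C3-C8, while C2-C3 rises to a double bond.

The product is `C=C[C@H:5]1[C@H:9]2O[C@H:8]([CH:3]=[C:2]2C#N)[O:7]1`, a bridged bicycle with C9 and C8 as its bridgeheads. Three bridges link them: the furan oxygen, the pair C2 and C3, and the pair C5 and O7. The cyano group remains on C2, now an alkene carbon attached to C9. The vinyl group remains on C5, which is also attached to C9. C8 now carries two oxygens, the furan oxygen and O7.

This reaction's class has a card, which rests on 32 reactions of our own computing; each is, as drawn, a hetero-Diels-Alder reaction of a diene with a heterodienophile, and has a path that joins its two ends; all of them are computed here along the path that takes the exo approach, and pair a furan with an aliphatic aldehyde. A barrier counts from the separated molecules; all energies are electronic, at ωB97M-V/def2-TZVP//B3LYP-D3(BJ)/def2-SVP in the gas phase. From 15.7 kcal/mol to 29.3 kcal/mol run the middle eight tenths of the card's barriers; the median of all is 26.4 kcal/mol. Tried on its own members, each left out in turn, the median of the others misses the calculated barrier by 4.7 kcal/mol on the mean; 38% of these estimates lie within two kcal/mol. Made without this reaction, the estimate is 26.3 kcal/mol. Computed for this reaction itself, the barrier is 28.2 kcal/mol. Among the card's barriers this one lies inside the span that holds eight of ten. The estimate came out 1.9 kcal/mol too low, a miss smaller than the card's mean error of 4.7 kcal/mol. At the saddle point, C9-C5 measures 1.82 Å to 1.96 Å in eight of ten of the card's reactions, 1.86 Å by the card's estimate and 1.91 Å in the calculation; C8-O7 measures 1.90 Å to 2.10 Å in eight of ten of the card's reactions, 2.01 Å by the card's estimate and 1.93 Å in the calculation. By how far its bonds have changed, this is a central transition state.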